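`FC(F)(F)OC[C@@:1]1([Cl:5])[N:4]=[N:8]1`

Which groups sit on the reacting atoms as drawn? The carbon C1 carries a chlorine atom, Cl5, and a methylene group, while the nitrogens N4 and N8 carry nothing outside their ring: `FC(F)(F)OC[C@@:1]1([Cl:5])[N:4]=[N:8]1>>FC(F)(F)OC[C:1][Cl:5].[N:4]#[N:8]`. As drawn, from left to right, this step is a loss of dinitrogen from a diazirine to a carbene.

What is the reactant? The molecule `FC(F)(F)OC[C:1]1([Cl:5])[N:4]=[N:8]1` is built around a ring of three atoms, C1, N4 and N8. Inside that ring N4 and N8 are joined by a double bond, and each of them is joined by a single bond to C1. The ring's one carbon, C1, has four neighbours: N4, N8, Cl5 and the methylene carbon. That methylene carbon holds two hydrogens and an oxygen atom, and the oxygen holds a trifluoromethyl group. The side chain is an ether.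

Which bonds change? Two bonds break, C1-N4 and C1-N8, and the ring opens. N4-N8 rises to a triple bond.

Which part of the molecule stays as it is drawn? The bonds of the side chain, from the methylene carbon through the oxygen to the three fluorines, appear unchanged on both sides of the arrow.

What comes out? Two molecules leave the step. One is dinitrogen, `[N:4]#[N:8]`, made of N4 and N8 alone. The other is `FC(F)(F)OC[C:1][Cl:5]`, in which C1 has two neighbours, Cl5 and the methylene carbon.

On geometries from B3LYP-D3(BJ)/def2-SVP throughout: electronic energies in the gas phase, with barriers from the reactant at its lowest located minimum. From M06-2X/def2-TZVP to ωB97M-V/def2-TZVP this step's barrier goes from 34.0 kcal/mol to 31.4 kcal/mol: by -2.6 kcal/mol. That move has a median of -2.1 kcal/mol in its class (53 steps computed alike) and runs from -2.4 kcal/mol to -1.8 kcal/mol in eight of ten: this step lies under the lower end of that span. In eight of ten or more of these steps the class's median, added to the barrier at M06-2X/def2-TZVP, gave the barrier at ωB97M-V/def2-TZVP to within 0.3 kcal/mol: on a next step of the class computed alike allow for that much. For this step the sum is 31.9 kcal/mol and the barrier at ωB97M-V/def2-TZVP 31.4 kcal/mol: 0.5 kcal/mol apart, outside the allowance; taken as it is, the barrier at M06-2X/def2-TZVP misses that at ωB97M-V/def2-TZVP by 2.6 kcal/mol; this step is one of the 53 steps counted.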